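Start at the reactant end of the path, with both molecules as drawn and no new bond in place: `O=[N+]([O-])c1cccc([N:9]=[N+:4]=[N-:5])c1.CC(=O)[C:7]#[CH:2]>>CC(=O)[c:7]1[n:9](-c2cccc([N+](=O)[O-])c2)[n:4][n:5][cH:2]1`. Take the drawing atom by atom and trust nothing else yet. One molecule, `[N-:5]=[N+:4]=[N:9]c1cccc([N+](=O)[O-])c1`, is a benzene ring with a nitro group and, meta to it, an azide group: N9 sits on the ring, N4 stands in the middle with a formal plus charge, and N5 stands at the open end with a formal minus charge. The other, `[CH:2]#[C:7]C(C)=O`, is a short chain with a triple bond, C7-C2: C7 carries the acetyl group and C2 carries a hydrogen.

The right-hand side, `CC(=O)[c:7]1[cH:2][n:5][n:4][n:9]1-c1cccc([N+](=O)[O-])c1`, holds a five-membered ring of three nitrogens and two carbons. Read the labels there with care: N9 keeps the benzene ring and is now joined to C7, which keeps the acetyl group, and N5 is now joined to C2, which keeps its hydrogen. Check the ring member by member: N9, N4, N5, C2, C7, and back to N9. Two bonds form, N9-C7 and N5-C2.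

The step drawn here, read from left to right, is a 1,3-dipolar cycloaddition of an azide to an alkyne.

Now the terms: unless something else is named, an energy here is an electronic energy at B3LYP-D3(BJ)/def2-SVP in the gas phase and a barrier is counted from the complex of the two partners. The bond orders are of Wiberg's kind, in the IAO basis.

How far is N9 from C7, and N5 from C2, at a point near the start of the stretch in which these bonds change? At 3% of the stretch of the path in which the bonds change, the electronic energy at B3LYP-D3(BJ)/def2-SVP in the gas phase is 12.2 kcal/mol above the complex of the two partners, with N9-C7 at 2.52 Å (bond order 0.06), N5-C2 at 2.41 Å (0.09).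

Where, on the way to N9-C7 and N5-C2, does the transition state lie? The transition state lies at 30% of the stretch of the path in which the bonds change.

How high must N9, N5, C7 and C2 be lifted to reach it? The calculation finds a barrier of 19.4 kcal/mol above the complex of the two partners, in electronic energy at B3LYP-D3(BJ)/def2-SVP in the gas phase. Beside it stands a barrier of 23.3 kcal/mol above the complex of the two partners, in electronic energy at ωB97M-V/def2-TZVP//B3LYP-D3(BJ)/def2-SVP in the gas phase.

Taken as a pair, how far along are N9-C7 and N5-C2 at that transition state? Early or late is judged here by the bond orders: on average the two forming bonds have come 23% of their way at the transition state (early under 40%, late over 60%), which makes it early; the place on the way, in per cent of the stretch, is a second measure. The path has a single stage.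

Beyond the transition state, what lengths and bond orders do N9-C7 and N5-C2 show? At 74% of the stretch of the path in which the bonds change, the electronic energy at B3LYP-D3(BJ)/def2-SVP in the gas phase is 14.7 kcal/mol below the complex of the two partners, with N9-C7 at 1.81 Å (bond order 0.81), N5-C2 at 1.47 Å (1.09).

The path goes on beyond the point at 74% of that stretch: the energy there is still 49.8 kcal/mol above the minimum at the product end of the path. The calculation gives a reaction energy that comes to -64.5 kcal/mol between the minima at the two ends of the path, in electronic energy at B3LYP-D3(BJ)/def2-SVP in the gas phase.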